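A: What lay before the forecaster was a pair of drawings, the list of bonds that change, and the method. No number of the calculation was in view. The reactant is `C/[C:6](=[N:3]/N)[NH:9][CH2:7]O` and the product is `[H]/[N:9]=[C:6](\C)[N:3](N)[CH2:7]O`.

B: What do the drawings alone say?

A: In the reactant C7, the carbon that bears the hydroxyl group, is bonded to N9. In the product it is bonded to N3. C7-N3 forms and C7-N9 breaks. C6 sits between the two nitrogens, and the reacting atoms form a ring of four atoms at the transition state.

B: How did the forecaster get to a barrier?

A: The forecaster reasoned that a shift of a saturated carbon through such a small ring should be costly. It thought that the oxygen next to the migrating carbon could stabilise positive charge there, which should bring the barrier down. The forecaster argued that separating charge without a surrounding medium would be expensive, so it expected that relief to be limited.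

B: And the two lengths?

A: The forecaster pictured the carbon bridging two nitrogens that the central carbon would keep near each other. It expected both partial bonds to be long. The forecaster judged the nitrogen next to the amino group to be the better nucleophile, so it guessed the forming bond shorter than the breaking one.

B: The position of the transition state?

A: The forecaster thought the two nitrogens alike, and it expected a central transition state.

Bond orders (Wiberg, IAO basis) and IAO charges are ours, at B3LYP-D3(BJ)/def2-SVP on the geometries of the RGD1 data set. The saddle point and the energies are that set's own: electronic energies at B3LYP-D3/TZVP in the gas phase, each side as the set optimised it. The set assigned the saddle point to this reaction with a trained classifier, and it reports no path followed from it at a DFT level.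

B: Geometry before energy, then. Where is the forming bond at the saddle point?

A: The optimised structure has C7-N3 at 2.31 Å at the transition state. On that distance, the forecast of 2.05 Å for C7-N3 is 0.26 Å shorter than the calculated value.

B: The breaking bond?

A: The same structure shows C7-N9 at 2.23 Å. The forecast of 2.15 Å for C7-N9 is 0.08 Å shorter than the calculated value and counts as a hit. The guess that the forming bond would be shorter than the breaking one does not hold.

B: How far has each bond come by bond order?

A: For the new bond, C7-N3 has made 29% of its change in bond order, and for the old one, C7-N9 has made 65% of its change in bond order. On average the two forming and breaking bonds stand at 47% of their change in bond order. As to where the saddle point lies between the two sides, the blind forecast that the transition state would be central holds: this is a central transition state.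

B: What of the two bonds to C6?

A: The analysis finds N9-C6 with a bond order of 1.43 at the transition state and C6-N3 with a bond order of 1.48.

B: Now the energies. How do the two sides compare?

A: The data set has a 0.1 kcal/mol reaction energy. For the way back it has a reverse barrier above the product that comes to 70.4 kcal/mol.

B: And forward?

A: The forward climb comes out as a barrier of 70.4 kcal/mol above the reactant. Against this number, the blind forecast of 58.0 kcal/mol for the barrier lies 12.4 kcal/mol under the calculated value.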